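`CC(C)[CH:7]=[C:5]=O.CC(C)[CH:1]=[C:3]=O`

Read as drawn, the two reactants are the same molecule, `CC(C)C=C=O`. In one copy C7 bears an isopropyl group and a hydrogen and is doubly bonded to C5, which holds its oxygen through a second double bond. In the other copy C1 bears the same isopropyl group and a hydrogen and is doubly bonded to C3, which carries its own oxygen. The isopropyl groups thus sit on the reacting atoms C7 and C1, while C5 and C3 bear only their oxygens besides the atoms to which they are doubly bonded. The step as drawn is `CC(C)[CH:7]=[C:5]=O.CC(C)[CH:1]=[C:3]=O>>CC(C)[C@@H:7]1[C:5](=O)[C@@H:1](C(C)C)[C:3]1=O`.

The step drawn here, read from left to right, is a [2+2] cycloaddition of two ketenes to a cyclobutane-1,3-dione.

Two bonds form, C7-C3 and C5-C1. Each joins the isopropyl-bearing carbon of one molecule to the oxygen-bearing carbon of the other. C7-C5 drops to a single bond, and so does C1-C3. The drawn product has a four-membered ring in which two ketone groups stand across from each other, and each of the other two ring carbons keeps its isopropyl group and its hydrogen.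

The forecaster reasoned that each ketene would offer an electrophilic central carbon and a nucleophilic terminal carbon. It reasoned that the terminal carbon of one molecule would attack the central carbon of the other. Identical partners should leave open which bond leads, and the forecaster guessed that C5-C1 would change earlier than C7-C3. The path was expected to run in two stages, with the leading bond and then ring closure. The forecaster pictured a transition state that would be central. The forecaster mistook these ketenes, which are in fact highly reactive, for stable cumulenes, and argued that forming a four-membered ring from two of them would be demanding. The isopropyl groups should push the barrier up somewhat.

These matters are for the path itself to settle, and the quantities to watch are the distances between the atoms that must join. In what follows, energies are given in electronic energy at B3LYP-D3(BJ)/def2-SVP in the gas phase, unless something else is named, and a barrier is counted from the complex of the two partners. Here by bond order is meant the Wiberg bond order in the IAO basis.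

The two gaps, C7 to C3 and C5 to C1, are what there is to look at in the molecule at a point near the start of the stretch. 2% into the stretch of the path in which the bonds change, the electronic energy at B3LYP-D3(BJ)/def2-SVP in the gas phase stands at 9.1 kcal/mol above the complex of the two partners; C7-C3 is 2.43 Å long (bond order 0.11), C5-C1 is 3.03 Å long (0.01).

The next thing to locate is the saddle point between the two ends. Where does the transition state lie? The transition state lies at 35% of the stretch of the path in which the bonds change. And what do the two gaps look like in the molecule there? 35% into the stretch of the path in which the bonds change, the electronic energy at B3LYP-D3(BJ)/def2-SVP in the gas phase stands at 17.8 kcal/mol above the complex of the two partners; C7-C3 is 1.70 Å long (bond order 0.67), C5-C1 is 2.70 Å long (0.14).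

How high is that saddle point? For the climb, the calculation gives a barrier of 17.8 kcal/mol in electronic energy above the complex of the two partners at B3LYP-D3(BJ)/def2-SVP in the gas phase. Beside that value stands a barrier of 19.8 kcal/mol in electronic energy above the complex of the two partners at ωB97M-V/def2-TZVP//B3LYP-D3(BJ)/def2-SVP in the gas phase. On the height of the saddle point, the blind forecast of 30.0 kcal/mol for the barrier in electronic energy above the complex of the two partners at B3LYP-D3(BJ)/def2-SVP in the gas phase came out 12.2 kcal/mol too high. Its place on the path is the next matter: the blind forecast that the transition state would be central holds: judged by how far the bond changes have come, the transition state is central.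

The two bonds can now be compared directly at the saddle point. At the transition state, C5-C1 is less advanced than C7-C3. Do they change together or one after the other? Each can be followed along the path to the mark at which it has covered its own change in equal parts. C7-C3 reaches half of its change at 26% of the stretch of the path in which the bonds change, and C5-C1 reaches half of its change at 58% of that stretch. Regarding the sequence, the blind forecast that C5-C1 would change before C7-C3 along the path does not hold: along the path C7-C3 changes before C5-C1. The forecast that the path would run in two stages does not hold: the path runs in one stage.

What remains to look at is the ring itself, made up of C7, C5, C1 and C3, at the close of the stretch. 99% into the stretch of the path in which the bonds change, the electronic energy at B3LYP-D3(BJ)/def2-SVP in the gas phase stands at 7.0 kcal/mol below the complex of the two partners; C7-C3 is 1.53 Å long (bond order 0.93), C5-C1 is 1.65 Å long (0.86). The point at 99% of that stretch is not the path's end: its energy stands 20.5 kcal/mol above the minimum at the product end of the path. The calculation gives a reaction energy of -27.5 kcal/mol in electronic energy between the minima at the two ends of the path at B3LYP-D3(BJ)/def2-SVP in the gas phase.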